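`C/[CH:4]=[CH:3]/[CH:5]=[CH2:8].N#C/[CH:6]=[CH:1]/C#N>>C[C@H:4]1[CH:3]=[CH:5][CH2:8][C@H:6](C#N)[C@H:1]1C#N`

`CS/[CH:4]=[CH:3]/[CH:5]=[CH2:8].N#C/[CH:6]=[CH:1]/C#N>>CS[C@@H:4]1[CH:3]=[CH:5][CH2:8][C@@H:6](C#N)[C@@H:1]1C#N`

Read from left to right, both reactions drawn here are of one class: each is a Diels-Alder reaction.

One thing separates the two drawings: the group on C4 of the diene. In the methyl member, C4 carries a methyl group; in the methylthio member, it carries a methylthio group, bound to C4 through sulfur. Everything else is the same. The diene in each is a chain of four carbons, C4, C3, C5 and C8, with double bonds between C3 and C4 and between C5 and C8, and C8 is a bare methylene end. The partner in both is the same alkene, with C6 and C1 joined by a double bond and one cyano group on each of those carbons. Two new carbon-carbon bonds form: C8-C6 and C4-C1. No bond breaks outright as drawn; C3-C4, C8-C5 and C6-C1 each drop to a single bond, and C5-C3 rises to a double bond. The changed group stands directly on a reacting atom: C4 is one end of the new C4-C1 bond. Each product is a ring of six carbons with its one double bond at C5-C3. It carries cyano groups on C6 and C1, and the methyl or methylthio group on C4, which puts the three substituted carbons in a row.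

No structure is optimised anew for either level: the geometries are those of B3LYP-D3(BJ)/def2-SVP; every barrier below is an electronic energy in the gas phase; gaps of 1.0 kcal/mol or less are left uncalled; either member's barrier starts from the separated molecules.

The barriers at M06-2X/def2-TZVP are 13.8 kcal/mol for the methyl member and 12.0 kcal/mol for the methylthio member; between the two lies a gap of 1.8 kcal/mol, the methylthio member being the lower.

At ωB97M-V/def2-TZVP the barrier is 14.8 kcal/mol for the methyl member and 12.9 kcal/mol for the methylthio member; the methylthio member's is the lower by 1.9 kcal/mol.

The barriers move by +1.0 kcal/mol for the methyl member and by +0.9 kcal/mol for the methylthio member between M06-2X/def2-TZVP and ωB97M-V/def2-TZVP; the gap between the two, counted as the methylthio member's barrier less the methyl member's, changes from -1.8 kcal/mol to -1.9 kcal/mol, by 0.1 kcal/mol.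

Among 3,577 counted pairs that 3,821 reactions of the class form, 0.8 kcal/mol is the median size of a barrier's move and 0.2 kcal/mol that of a gap's; eight of ten gaps move by 0.3 kcal/mol or less; of the 1,957 pairs whose gap is called at M06-2X/def2-TZVP, the order is kept at ωB97M-V/def2-TZVP by 1,832, turned round by none and too close to call for 125; the count holds this pair too.

Where a further pair of the class comes in, the gap at M06-2X/def2-TZVP carries over to ωB97M-V/def2-TZVP as it is, within 0.3 kcal/mol in eight cases of ten; a barrier by itself moves by 0.8 kcal/mol in the median, at least twice as far as a gap (0.2 kcal/mol); none of these numbers says how accurate either level is.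

The gap of this pair moves by 0.1 kcal/mol, which lies within the 0.3 kcal/mol of eight in ten; the pair's order holds: the methylthio member has the lower barrier at M06-2X/def2-TZVP and at ωB97M-V/def2-TZVP.

How often such an estimate holds was counted on some computed cases of the class; for further cases it may hold less often.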